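What does this bicycle with its two cyano groups lose, and which bonds change between which atoms?

Let us begin with the groups on and next to the reacting atoms, as drawn: `N#C[C:1]1=[C:3](C#N)[C@@:7]2(C3CC3)[CH:4]=[CH:5][C@@H:9]1[CH2:10][CH2:2]2>>N#C[c:1]1[c:3](C#N)[c:7](C2CC2)[cH:4][cH:5][cH:9]1.[CH2:10]=[CH2:2]`.

The step drawn here, read from left to right, is a retro-Diels-Alder loss of an alkene from a bicyclooctadiene to an arene.

The reactant has two bridgehead carbons, C7 and C9, joined by three bridges of two carbons each. C7 carries a cyclopropyl group and C9 carries one hydrogen. One bridge is the C3-C1 double bond, with a cyano group on each of its carbons; C3 is bonded to C7, and C1 to C9. Another bridge is the C4-C5 double bond, with one hydrogen on each carbon; C4 is bonded to C7, and C5 to C9. The remaining bridge consists of two methylene carbons, C2 on C7 and C10 on C9.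

Two bonds break, C7-C2 and C9-C10. C10-C2 rises to a double bond, and that bridge leaves as ethylene. C7-C3, C7-C4, C1-C9 and C9-C5, drawn single in the reactant, gain double-bond character, while C3-C1 and C5-C4, drawn double there, become bonds of a benzene ring. That ring is the other product: a benzene with two cyano groups and one cyclopropyl group on three neighbouring carbons.

One level serves throughout, B3LYP-D3(BJ)/def2-SVP, and the energies are electronic; no structure was relaxed in a solvent model: each such model acts on the gas-phase geometries as they are; as its zero a barrier has the reactant at its lowest located minimum. This step has a barrier of 28.2 kcal/mol in the gas phase and one of 27.2 kcal/mol in a conductor-like polarizable continuum model of acetonitrile: the change of medium shifts the barrier by -1.0 kcal/mol. Looking at all 158 counted steps of this class, this change of medium moves the barrier by -0.7 kcal/mol in the median; -1.2 kcal/mol to -0.1 kcal/mol covers eight of ten steps; this step belongs to those counted and lies within that span. For a further step that belongs to this class, the barrier in the conductor-like model of acetonitrile is estimated as the one in the gas phase less 0.7 kcal/mol, plus or minus 0.6 kcal/mol, the span's greatest distance from the median; the margin speaks of the shift alone and leaves open whether the continuum model is right; at 0.6 kcal/mol the margin is over half of the median's 0.7 kcal/mol: the rule says which way the barrier shifts rather than how far. Taking this step as the case, 28.2 kcal/mol less 0.7 kcal/mol is 27.5 kcal/mol; computed in the conductor-like model of acetonitrile, the barrier is 27.2 kcal/mol; the two lie 0.3 kcal/mol apart, inside the margin; the barrier in the gas phase, left as it is, lies 1.0 kcal/mol from the value computed in the conductor-like model of acetonitrile.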